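`C[N-:1][N+:7]#[C:5]C(F)(F)F.CC(=O)OC[C:4]#[C:6]C>>CC(=O)OC[c:4]1[c:5](C(F)(F)F)[n:7][n:1](C)[c:6]1C`

`C[N-:1][N+:7]#[C:5]C(F)(F)F.COC(OC)[C:4]#[C:6]C>>COC(OC)[c:4]1[c:5](C(F)(F)F)[n:7][n:1](C)[c:6]1C`

Taken from left to right as drawn, the one reaction is a 1,3-dipolar cycloaddition of a nitrile imine to an alkyne and so is the other.

The acetoxymethyl member and the dimethoxymethyl member share one partner on the left-hand side: the nitrile imine, a chain of N1, N7 and C5 with a methyl group on N1 and a trifluoromethyl group on C5. As drawn, it carries a negative charge on N1 and a positive charge on N7, and N7 is triply bonded to C5. The other partner on the left is in each case an alkyne, with C4 triply bonded to C6 and a methyl group on C6.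

On the right-hand side of each reaction stands one neutral molecule built around a five-membered ring of three carbons and two nitrogens. Two new bonds close that ring: C5-C4 forms and N1-C6 forms. The triple bonds C5-N7 and C4-C6 of the left-hand side are gone, and each of those atom pairs is a ring bond on the right-hand side. The formal charges on N1 and N7 are gone as well.

The one group that changes sits on C4. In the acetoxymethyl member it is a methylene carbon bound to C4 and to the oxygen of an acetate ester. In the dimethoxymethyl member it is a single carbon bound to C4, carrying one hydrogen and two methoxy groups. On the left-hand side the group stands on the alkyne carbon C4, and on the right-hand side on the ring carbon C4, between C5 and C6: in both places directly on an atom whose bonds change.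

Right-hand side less left-hand side, taken between the separate, relaxed molecules of the two sides: that is either member's reaction energy; lower means more negative or less positive, and a lower member is named only where the two differ by more than 1.0 kcal/mol; what is compared throughout is the reaction energy at B3LYP-D3(BJ)/def2-SVP in the gas phase; the structures of reactants and products were optimised once, at B3LYP-D3(BJ)/def2-SVP, and their harmonic frequencies come from that level too; the conditions behind a free energy are an ideal gas at 1 atm for each molecule, and 298.15 K; a product that is one molecule has less free motion than the two reactants had, and only the free energy counts that loss of entropy.

In electronic energy the acetoxymethyl member shows a reaction energy of -119.5 kcal/mol, the dimethoxymethyl member one of -120.4 kcal/mol; with a difference of 0.9 kcal/mol no lower member is named.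

Taken in free energy, the reaction energy is -95.8 kcal/mol in the acetoxymethyl member's case and -98.7 kcal/mol in the dimethoxymethyl member's: the dimethoxymethyl member is lower in reaction energy by 2.9 kcal/mol.

Subtracting the acetoxymethyl member's reaction energy from the dimethoxymethyl member's gives the energy of a formal exchange: the dimethoxymethyl member's reaction forwards, the acetoxymethyl member's backwards.

The step from electronic energy to free energy changes the reaction energy of the acetoxymethyl member by +23.7 kcal/mol and that of the dimethoxymethyl member by +21.7 kcal/mol; the difference reads -0.9 kcal/mol in electronic energy and -2.9 kcal/mol in free energy and so changes by 2.0 kcal/mol.

From 136 reactions of this class 114 pairs were formed and counted: a reaction energy shifts by 19.5 kcal/mol in the median, a difference by 0.4 kcal/mol (sizes only); eight in ten differences change by 1.0 kcal/mol at most; a lower member can be named in electronic energy in 87 pairs: in free energy the same member is lower in 83, the other in 1, and the call is too close in 3; this pair was itself counted.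

If a further pair from the class is to be judged, carry the difference in electronic energy over unchanged; eight times out of ten the difference in free energy lies within 1.0 kcal/mol of that; of the 87 ranked pairs the ranking survives in 83; single reaction energies are shifted at least twice as much, 19.5 kcal/mol against 0.4 kcal/mol in the median; the 1.0 kcal/mol reflects how the differences scatter, not how accurate the harmonic treatment is.

This pair: a change of 2.0 kcal/mol in the difference, outside the 1.0 kcal/mol that covers eight pairs in ten; in electronic energy no lower member can be named, while in free energy the dimethoxymethyl member lies lower.

How often such an estimate holds was counted on some computed cases of the class; for further cases it may hold less often.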